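Here is the drawing. `C[O:8][c:5]1ccc[cH:10][c:9]1-[c:1]1[c:2]([F:7])c(F)c(NC(=O)c2ccsc2C(=O)O)c(F)[c:3]1[F:6]` I start at the far end, at the carboxylic acid on the thiophene ring. An amide sits beside it on that ring. The amide nitrogen leads to a benzene ring with fluorine on all its remaining positions. Opposite the nitrogen, that ring holds C1. From C1 a single bond runs to C9 in a second benzene ring, and this ring carries the methoxy group. That bond, C9-C1, is the moving part. The step is a turn around the bond between two aromatic rings, by way of the flat form. Around C9-C1, C3 bears a fluorine, C2 bears a fluorine, C5 bears a methoxy group and C10 bears a hydrogen. Going through the plane brings C5 past C2 and C10 past C3. The geometries and energies were obtained with OrbMol v2, which is a neural network potential. Before I open the results, I set down the forecast made from the drawing alone.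

The forecaster read a ring with fluorine on both ortho positions joined to a ring with methoxy oxygen O8 on one side and only hydrogen H10 on the other, and saw a crowded contact on each edge of the flat form. It judged O8 meeting F7 the worse contact, because two electron-rich atoms were pushed together, while H10 meeting F6 looked milder and even faintly attractive. The neighbouring fluorines seemed to act as buttresses that kept F6 and F7 from bending away, and the methoxy methyl was taken to lie in its ring plane, pointing away from the biaryl bond and adding little directly. At the start the forecaster pictured strongly twisted rings that stopped short of perpendicular, as some conjugation between the electron-rich and electron-poor rings survived. Reaching the flat form meant losing that twist and paying for the oxygen–fluorine clash, with some relief from splayed exocyclic bonds and widened angles at C9 and C1. Fluorine being small, the forecaster placed the barrier at a moderate height, well below that of a biaryl with bulky ortho groups and above that of a difluoro analogue. The amide and the thiophene acid seemed too remote to matter.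

What does the twist do? In the first minimum the twist of one ring against the other is about 60°, at the saddle point 1°, in the second minimum about 60°. The forecast of 60° for the twist at the start met the computed value. Now I read the energy. The scale is gas-phase electronic energy, from the first minimum. The path crosses a saddle point 20.2 kcal/mol above the start. One initial conformer underlies the barrier. For the barrier the forecast came to 10.5 kcal/mol, 9.7 kcal/mol too low. Next I look at the atoms themselves. On the edge where C5 faces C2, the closest contact at the transition state is O8···F7 at 2.33 Å. Where C10 passes C3, the nearest approach is H10···F6 at 1.85 Å. The dihedral angle C5-C9-C1-C3 is -179° in the transition state. C9-C1 goes from 1.48 Å through 1.52 Å at the transition state to 1.48 Å. The angle C10-C9-C1 runs from 121° through 119° in the transition structure to 121°. The end lies at 0.1 kcal/mol against the start, which counts as level. The potential mimics ωB97M-V/def2-TZVPD. One last look at the drawing, and I think about the other sense of turning. One ring is symmetric about the axis in the drawing, so a turn in the opposite sense brings equivalent atoms together; it was not computed.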